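`C[N@@+:3](c1ccccc1)([CH2:4][C:1]#[CH:7])[O-:8]>>C[N:3](c1ccccc1)[O:8][CH:7]=[C:1]=[CH2:4]`

`C[N@+:3](c1ccc(C#N)cc1)([CH2:4][C:1]#[CH:7])[O-:8]>>C[N:3](c1ccc(C#N)cc1)[O:8][CH:7]=[C:1]=[CH2:4]`

The pair shown is made of two reactions of a single class: each time, from left to right as drawn, a [2,3] shift of propargylamine N-oxides to O-allenyl hydroxylamines.

One change between the two structures: the phenyl member has an unsubstituted phenyl ring on N3, and the 4-cyanophenyl member has a ring with a cyano group on the carbon opposite the one bonded to N3. The bond changes are the same in both members. Left-hand side: N3 is formally positive and O8 formally negative. N3 bears O8, a methyl group, the ring and a propargyl chain, which runs from the methylene carbon C4 to the alkyne carbons C1 and C7, with C7 at the terminal end. Right-hand side: N3 and O8 carry no formal charge, and O8 links N3 to an allene, with C7, C1 and C4 in a row and C4 as its methylene end. New bond: C7-O8. Gone: C4-N3. C1-C4 is drawn single on the left and double on the right; C7-C1 is drawn triple on the left and double on the right. The changed ring sits directly on N3 on both sides, and N3 is an atom that loses a bond. The cyano group stands further off, at the far end of that ring.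

Either member's reaction energy is a difference between the reactant and the product, each at its lowest located minimum: right-hand side less left-hand side; the structures of reactants and products were optimised once, at B3LYP-D3(BJ)/def2-SVP, and both levels use them; reaction energies are ranked with their signs, the more negative being the lower, and not ranked at 1.0 kcal/mol or less apart; the four reaction energies are electronic energies, computed for the gas phase.

At B3LYP-D3(BJ)/def2-SVP the phenyl member shows a reaction energy of -25.5 kcal/mol, the 4-cyanophenyl member one of -28.1 kcal/mol, so that the 4-cyanophenyl member lies 2.6 kcal/mol lower.

For the reaction energy at ωB97M-V/def2-TZVP the calculation returns -18.3 kcal/mol for the phenyl member and -20.4 kcal/mol for the 4-cyanophenyl member, so that the 4-cyanophenyl member lies 2.1 kcal/mol lower.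

Run the 4-cyanophenyl member's reaction forwards and the phenyl member's backwards, on paper: the energy of that exchange is the 4-cyanophenyl member's reaction energy less the phenyl member's.

The shifts from B3LYP-D3(BJ)/def2-SVP to ωB97M-V/def2-TZVP are +7.2 kcal/mol (the phenyl member) and +7.7 kcal/mol (the 4-cyanophenyl member); the difference was -2.6 kcal/mol and becomes -2.1 kcal/mol: a change of 0.5 kcal/mol.

Within the class (46 counted pairs from 36 reactions), the median shift of a reaction energy is 6.6 kcal/mol in size, the median change of a difference 0.3 kcal/mol; eight in ten differences change by 1.1 kcal/mol or less; a lower member can be named at B3LYP-D3(BJ)/def2-SVP in 25 pairs: at ωB97M-V/def2-TZVP the same member is lower in 20, the other in none, and the call is too close in 5; the pairs counted for the class include this pair.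

Given a further pair from this class, the difference at ωB97M-V/def2-TZVP can be put equal to the one at B3LYP-D3(BJ)/def2-SVP, a rule that is off by 1.1 kcal/mol or less eight times out of ten; in 20 of the 25 ranked pairs the lower member stays the same; single reaction energies are shifted at least twice as much, 6.6 kcal/mol against 0.3 kcal/mol in the median; agreement between the two settings is counted; the accuracy of either level is a separate matter.

For this pair the rule is off by 0.5 kcal/mol, a miss within the 1.1 kcal/mol that covers eight pairs in ten; the ranking is the same both times: the 4-cyanophenyl member lies lower at B3LYP-D3(BJ)/def2-SVP and at ωB97M-V/def2-TZVP.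

How often such an estimate holds was counted on some computed cases of the class; for further cases it may hold less often.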